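`N[CH:1]=[CH2:3].C#[C:5][NH2:9]`

C3-C5, C1-N9, N9-C5 and C1-C3 are the bonds to make, break or change in `N[CH:1]=[CH2:3].C#[C:5][NH2:9]>>C#[C:5][CH2:3][CH:1](N)[NH2:9]`. The steps classed with this one are steps that start from two molecules, taken from a public data set and computed anew; they share one pattern of bonds with it: a carbon-carbon bond forms, a carbon-nitrogen bond forms, a carbon-nitrogen bond breaks and a carbon-carbon double bond becomes a single bond. Of a structure only the changing bonds, and which of them have an atom in common, decide on membership; 10 non-hydrogen atoms is the largest member's size.

What are the two molecules? The one drawn as `N[CH:1]=[CH2:3]` is ethenamine: C1 bears an amino group and one hydrogen and is doubly bonded to C3, a methylene end. The other, `C#[C:5][NH2:9]`, is ethynamine: C5 bears the amino nitrogen N9 and is triply bonded to an unlabelled terminal carbon, which carries one hydrogen.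

Which bond changes in which way? N9-C5 breaks, and C5 parts from its nitrogen. C3-C5 forms, a new carbon-carbon bond from the methylene end to C5. C1-N9 forms, a new carbon-nitrogen bond, and C1-C3 drops to a single bond.

What do the reacting atoms make at the saddle point? There C1, C3, C5 and N9 form a ring of four atoms.

What is new in the product `C#[C:5][CH2:3][CH:1](N)[NH2:9]`? C1 now bears two amino groups and one hydrogen, with N9 as the new nitrogen. C3 now bears C5 and two hydrogens, and the carbon chain has four atoms.

Both barriers count from the separated molecules, at B3LYP-D3(BJ)/def2-SVP in the gas phase, with geometries and harmonic frequencies of that level; in this class two molecules meet at the saddle point. The energy that vibrations keep at absolute zero, the zero-point energy, differs between starting point and saddle point: that difference is added to the electronic barrier. +2.7 kcal/mol: that is the correction of this step, whose barrier is 35.6 kcal/mol in electronic energy and 38.3 kcal/mol with zero-point energy. Among 210 steps of this class the correction runs from +0.3 kcal/mol to +1.9 kcal/mol in four cases of five, with +1.1 kcal/mol as its median; the step told here lies over that range. An estimate for a further step of the class: its electronic barrier and 1.1 kcal/mol on top, give or take 0.8 kcal/mol; at least four counted steps in five bear that out. 35.6 kcal/mol plus 1.1 kcal/mol makes 36.7 kcal/mol; computed: 38.3 kcal/mol; the gap, 1.6 kcal/mol, lies outside the margin.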